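`c1ccc([N-:5][N+:6]#[CH:2])cc1.C/[CH:4]=[CH:1]/CO`

Two bonds have to be made in this step, C2-C1 and N5-C4, and you can read both off the drawing: `c1ccc([N-:5][N+:6]#[CH:2])cc1.C/[CH:4]=[CH:1]/CO>>C[C@@H:4]1[N:5](c2ccccc2)[N:6]=[CH:2][C@H:1]1CO`. Look at the left side. C2 is the terminal carbon, triply bonded to N6. N6 carries the positive formal charge, and N5 next to it carries the negative one and the phenyl ring. In the alkene, C1 bears the hydroxymethyl group and C4 the methyl group. What happens to the multiple bonds? C1-C4 drops to a single bond, and C2-N6 drops to a double bond. In the product a five-membered ring has closed, with the phenyl ring on N5.

The step drawn here, read from left to right, is a 1,3-dipolar cycloaddition of a nitrile imine to an alkene.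

How high is the barrier of this step? Which barrier do you mean, when one saddle point can carry several correct numbers? What changes when you switch the kind of energy, and what changes when you switch the starting point of the count?

Fix the convention now: unless the sentence names something else, read every energy as electronic energy at ωB97M-V/def2-TZVP on geometries from B3LYP-D3(BJ)/def2-SVP in the gas phase and every barrier as measured from the separated molecules. The saddle point carries a barrier that comes to 6.5 kcal/mol above the separated molecules, in electronic energy at ωB97M-V/def2-TZVP//B3LYP-D3(BJ)/def2-SVP in the gas phase.

Now walk through the kinds of energy. Zero-point energy is the energy that every vibration of a molecule retains in its ground state. What happens once the vibrations enter? You now have a barrier that comes to 7.3 kcal/mol above the separated molecules, in electronic energy with zero-point energy at ωB97M-V/def2-TZVP//B3LYP-D3(BJ)/def2-SVP in the gas phase. And the next kind on the way? You get a barrier that comes to 7.0 kcal/mol above the separated molecules, in enthalpy at ωB97M-V/def2-TZVP//B3LYP-D3(BJ)/def2-SVP in the gas phase.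

Free energy is the next stop. There you find a barrier that comes to 19.2 kcal/mol above the separated molecules, in free energy (harmonic, 1 atm) at ωB97M-V/def2-TZVP//B3LYP-D3(BJ)/def2-SVP in the gas phase. What about the low modes? Their treatment brings you to a barrier that comes to 20.5 kcal/mol above the separated molecules, in free energy (low modes after Grimme, 1 atm) at ωB97M-V/def2-TZVP//B3LYP-D3(BJ)/def2-SVP in the gas phase. The standard state is the last switch. It gives you a barrier that comes to 17.3 kcal/mol above the separated molecules, in free energy (harmonic, 1 M) at ωB97M-V/def2-TZVP//B3LYP-D3(BJ)/def2-SVP in the gas phase. Keep that switch and bring back the low-mode treatment, and you reach a barrier that comes to 18.6 kcal/mol above the separated molecules, in free energy (low modes after Grimme, 1 M) at ωB97M-V/def2-TZVP//B3LYP-D3(BJ)/def2-SVP in the gas phase.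

So far every count has started from the separated molecules. Can you start anywhere else? The two partners also form a complex, and that gives you a second zero. Count from there, and the saddle point has a barrier that comes to 14.2 kcal/mol above the complex of the two partners, in electronic energy at ωB97M-V/def2-TZVP//B3LYP-D3(BJ)/def2-SVP in the gas phase. Its free-energy partner is a barrier that comes to 16.1 kcal/mol above the complex of the two partners, in free energy (harmonic, 1 M) at ωB97M-V/def2-TZVP//B3LYP-D3(BJ)/def2-SVP in the gas phase.

How far apart do the two zeros lie? For that question, turn to the level of the geometries. Counted from the complex of the two partners the barrier in electronic energy at B3LYP-D3(BJ)/def2-SVP in the gas phase is 9.2 kcal/mol higher than counted from the separated molecules. The depth of the complex is no sharp number here: in a double-zeta basis close partners borrow each other's basis functions, and that lowers both the complex and the transition state by a few kcal/mol against the separated molecules.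

Where does the step lead? The step shows a reaction energy that comes to -62.4 kcal/mol between the minima at the two ends of the path, in electronic energy at ωB97M-V/def2-TZVP//B3LYP-D3(BJ)/def2-SVP in the gas phase. The path has a reaction energy that comes to -56.2 kcal/mol between the minima at the two ends of the path, in electronic energy at B3LYP-D3(BJ)/def2-SVP in the gas phase.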